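Which bonds have to be made and which broken in `CCC[N:9]([C:4](C)=[O:3])[Si:8](C)(C)C>>CCC/[N:9]=[C:4](\C)[O:3][Si:8](C)(C)C`?

Si8-O3 is the new bond, and Si8-N9 is the one that breaks. As drawn, from left to right, this step is a 1,3-shift of a silyl group from nitrogen to oxygen.

The left-hand molecule is an amide. N9 is bonded to a propyl group, to C4 and to Si8, the silicon atom of a trimethylsilyl group. C4 carries a methyl group and a double bond to O3, and O3 has no further partner. The right-hand molecule is a silyl imidate made of the same atoms. O3 stands between C4 and Si8, and N9 has two partners, the propyl group and C4. The drawing also changes the bonds of the three-atom chain N9, C4, O3: N9-C4 rises to a double bond, and C4-O3 drops to a single bond. The product is drawn with a defined geometry at that double bond: the propyl group on N9 stands on the same side as the methyl group on C4, opposite O3. Neither molecule carries a formal charge, and the silicon atom has four bonds on each side.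

Each reaction energy is taken between the reactant and the product, each at its lowest located minimum; one set of geometries, optimised at B3LYP-D3(BJ)/def2-SVP, serves both levels; all energies are electronic energies in the gas phase. This step's reaction energy is 4.5 kcal/mol at B3LYP-D3(BJ)/def2-SVP and 2.6 kcal/mol at ωB97M-V/def2-TZVP; the shift is -1.9 kcal/mol. Over 198 counted steps of this class, the same change of level shifts the reaction energy by -1.7 kcal/mol in the median, by -2.9 kcal/mol to -1.3 kcal/mol in eight of ten; this step is among those counted and lies inside that span. With a further step of this class in hand, its reaction energy at B3LYP-D3(BJ)/def2-SVP less 1.7 kcal/mol stands for the one at ωB97M-V/def2-TZVP; the margin is 1.2 kcal/mol (how far the span above reaches from its median); such a margin covers the move from one level to the other and says nothing of the error left at the second. This step by the rule: 4.5 kcal/mol less 1.7 kcal/mol comes to 2.8 kcal/mol; the value computed at ωB97M-V/def2-TZVP is 2.6 kcal/mol; 0.2 kcal/mol apart, inside the margin.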